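In `[CH2:4]=[N+:9]=[N-:3].CC(=O)O[C:5]1=[CH:1]CCC1>>CC(=O)O[C@:5]12CCC[C@H:1]1[CH2:4][N:9]=[N:3]2`, the acetate oxygen sits on C5 of the alkene, and its ring double-bond partner C1 carries one hydrogen.

As drawn, from left to right, this step is a 1,3-dipolar cycloaddition of a diazo compound to an alkene.

On the left stand two molecules. The diazo compound is diazomethane: C4 is a methylene end, double-bonded to N9, which has a formal plus charge, and N9 is joined to the end nitrogen N3, which has a formal minus charge. The alkene is cyclopentenyl acetate, a five-membered carbon ring made up of C1, C5 and three methylene groups. On the right stands one molecule with no formal charges. New on the product side are C4-C1 and N3-C5. C1-C5 drops to a single bond, and C4-N9 drops to a single bond. The new ring runs through C5, C1, C4, N9 and N3, with a double bond between the two nitrogens, and it shares C1-C5 with the carbon ring, so the product is a fused bicycle. C5 now carries the acetate oxygen, N3 and two ring carbons, and has no hydrogen. C1 carries C4, C5, a ring methylene group and its hydrogen. Both are drawn as stereocentres.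

The comparison is of electronic energies in the gas phase; both levels are run on one set of geometries, from B3LYP-D3(BJ)/def2-SVP; by reaction energy is meant the difference between the separate, relaxed molecules of the two sides. For this step the calculation gives a reaction energy of -30.3 kcal/mol at B3LYP/def2-SVP and of -38.2 kcal/mol at B3LYP-D3(BJ)/def2-SVP; the shift is -7.9 kcal/mol. Among the 719 steps counted for this class, the same change of level shifts the reaction energy by -7.8 kcal/mol in the median, by -9.7 kcal/mol to -6.3 kcal/mol in eight of ten; this step is among those counted and lies inside that span. For a further step in this class, the reaction energy at B3LYP-D3(BJ)/def2-SVP is estimated as the one at B3LYP/def2-SVP less 7.8 kcal/mol, usually to within 1.9 kcal/mol, that span's farthest reach from its median; it is the shift's spread that the margin measures: how near either level comes to the true value is another matter. On this step: -30.3 kcal/mol less 7.8 kcal/mol gives -38.1 kcal/mol, against -38.2 kcal/mol at B3LYP-D3(BJ)/def2-SVP; the difference, 0.1 kcal/mol, is inside the margin.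

How often such an estimate holds was counted on some computed cases of the class; for further cases it may hold less often.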